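What goes in, which bonds change and what comes out in each of two additions of a carbonyl compound to a double bond, and what does the calculation find on the way from the separate molecules to each saddle point?

`[H]/[N:1]=[CH:2]\C.C[C:10](N)=[O:12]>>C[C@@:10]1(N)[O:12][C@H:2](C)[NH:1]1` is the first reaction, and `C[CH:4]=[O:8].NO[CH:6]=[CH2:9]>>C/[C-:4]=[O+:8]/[CH:6](ON)[CH3:9]` is the second reaction.

Two molecules go into the first reaction. One is the imine `[H]/[N:1]=[CH:2]\C`, ethanimine. Its nitrogen N1 carries one hydrogen and is joined by a double bond to C2, and C2 carries one hydrogen and a methyl group. The other is acetamide, `C[C:10](N)=[O:12]`. Its carbonyl carbon C10 carries a methyl group and an amino group and is joined by a double bond to O12. Each of the two molecules has five bonds to hydrogen: in the imine one on nitrogen and four on carbon, in the amide three on carbon and two on nitrogen. The nitrogen of the imine goes to the carbonyl carbon, and the carbonyl oxygen goes to the imine carbon. C10-N1 forms and O12-C2 forms. C10-O12 drops to a single bond, and C2-N1 drops to a single bond. Every hydrogen stays on the atom that held it at the start. At the saddle point the reacting atoms form a ring of four atoms, N1, C2, O12 and C10. The product `C[C@@:10]1(N)[O:12][C@H:2](C)[NH:1]1` keeps these four joined. It is a saturated ring of four atoms, with one oxygen, one nitrogen and two carbons. New at the end are the ring itself and two stereocentres, C10 and C2. C10 now bears the ring oxygen, the ring nitrogen, the amino group and the methyl group, all by single bonds. The carbonyl group and the imine group are gone.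

All barriers here stand at ωB97M-V/def2-TZVP on geometries from B3LYP-D3(BJ)/def2-SVP in the gas phase; each barrier is counted from the separated molecules. A frequency calculation at B3LYP-D3(BJ)/def2-SVP gives the zero-point and thermal terms; the temperature is 298.15 K. For the first reaction, in kcal/mol: 43.4 in electronic energy, 45.1 with zero-point energy, 43.9 as an enthalpy, 58.3 as a free energy (harmonic, 1 atm), 56.2 as a free energy (low modes after Grimme, 1 M).

Two molecules go into the second reaction as well. One is acetaldehyde, `C[CH:4]=[O:8]`. Its carbonyl carbon C4 carries a methyl group and the hydrogen H4 and is joined by a double bond to O8. The other is `NO[CH:6]=[CH2:9]`, a vinyl group with an aminooxy group on it. C6 and C9 are joined by a double bond; C6 carries one hydrogen and the oxygen of the aminooxy group, and C9 is the methylene end. The aldehyde has four bonds to hydrogen and the vinyl compound five. O8-C6 forms, which ties the carbonyl oxygen to the substituted carbon of the vinyl group. H4-C9 forms and C4-H4 breaks: the aldehyde hydrogen goes from carbon to carbon and turns the methylene end into a methyl group. C6-C9 drops to a single bond. At the saddle point the reacting atoms form a ring of five atoms, C4, H4, C9, C6 and O8. The product `C/[C-:4]=[O+:8]/[CH:6](ON)[CH3:9]` is an open chain. In it O8 is joined to C4 by a double bond and to C6 by a single bond, and it bears a formal positive charge. C4 keeps its methyl group, has given up its hydrogen and bears a formal negative charge. C6 is now a saturated carbon with two oxygens, one hydrogen and a methyl group on it.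

From electronic energy to free energy, the second reaction's barrier in kcal/mol reads 46.8 (electronic energy), 47.0 (zero-point energy added), 46.2 (enthalpy), 59.1 (free energy, harmonic, 1 atm), 57.3 (free energy, low modes after Grimme, 1 M). At 298.15 K a move of the standard state from 1 atm to 1 M takes 1.9 kcal/mol (RT ln 24.46) off both free-energy barriers: two molecules become one saddle point in each reaction. The low modes' treatment after Grimme moves the first reaction's barrier by about -0.3 and the second's by about 0.0 kcal/mol in the last step, apart from the standard state.

Side by side, the drawings share several things. Each reaction brings a carbonyl compound to a double bond of another molecule, each ties the carbonyl oxygen to a carbon of that double bond, and each takes that double bond to a single bond. In each, two bonds form. The differences are several. The carbonyl compound is an amide in one case and an aldehyde in the other. The partner's double bond runs between carbon and nitrogen in one case and between two carbons in the other. The carbonyl carbon takes on a bond to nitrogen in the ring closure, whereas in the other addition it gives up a hydrogen. The product is a neutral ring in one case and an open chain with two formal charges in the other.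

Read off the two lists of changing bonds, one or more of the bonds that form or break in the second reaction end at a hydrogen atom, in the first reaction none does; both start from two molecules and end as one. Between the ring closure and the addition with hydrogen transfer, the calculation finds that in electronic energy the second reaction's barrier is the higher by 3.4 kcal/mol, in free energy (low modes after Grimme, 1 M) by 1.1 kcal/mol: the gap has shrunk by 2.3 kcal/mol. Computed for both additions, adding zero-point energy moves the second reaction's barrier by +0.2 and the first reaction's by +1.7 kcal/mol: the second reaction's step is the lower by 1.5 kcal/mol. Counted beside the bonds to hydrogen in the drawings, the first reaction has ten modes above 2,500 cm-1 in the two separate molecules and ten at the saddle point; the second has nine and eight; in both the first count equals the number of bonds to hydrogen atoms. In the calculation, of the two zero-point steps the modes above 2,500 cm-1 give +0.2 in the first reaction and -4.4 kcal/mol in the second, 4.6 kcal/mol apart, the lower in the second reaction; all other modes together give +1.5 in the first and +4.6 kcal/mol in the second. Set against other pairs, the zero-point step is the lower where a hydrogen is among the atoms whose bonds form or break, as in 72 of 100 pairs of this kind. For the closure of the four-membered ring, +1.7 kcal/mol is the first reaction's zero-point step; the 346 reactions from two molecules with no hydrogen among the atoms whose bonds form or break, whose changing bonds close a ring of four, have a median of +1.3, with the first tenth at +0.5 and the last at +2.3 kcal/mol: it lies between the two tenths. And for the hydrogen that goes from the aldehyde carbon to the methylene end, +0.2 kcal/mol is the second reaction's zero-point step; the 275 reactions from two molecules, where a hydrogen goes from carbon to carbon, have a median of -0.4, with the first tenth at -1.3 and the last at +0.4 kcal/mol: it lies between the two tenths.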